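`C/[CH:7]=[CH:3]/[CH2:4][B-:6](F)(F)[N+:9](C1OCCO1)=[CH2:5]>>C[C@@H:7]([CH2:5][N:9](C1OCCO1)[B:6](F)F)[CH:3]=[CH2:4]`

`C/[CH:7]=[CH:3]/[CH2:4][B-:6](F)(F)[N+:9](C1CC1)=[CH2:5]>>C[C@H:7]([CH2:5][N:9](C1CC1)[B:6](F)F)[CH:3]=[CH2:4]`

Read from left to right, both reactions drawn here are of one class: each is a transfer of the allyl group from boron to the imine carbon within the adduct of an allylborane with an imine, over a ring of six, giving an aminoborane.

The same six atoms react in the 1,3-dioxolan-2-yl member and the cyclopropyl member: C5, N9, B6, C4, C3 and C7. Each reactant carries a formal positive charge on N9 and a formal negative charge on B6, and these two atoms are bonded to each other. B6 also bears two fluorine atoms and C4, the methylene end of an allyl unit in which C3 is double-bonded to C7 and C7 carries a methyl group. N9 is double-bonded to C5, a methylene carbon. C7-C5 forms and C4-B6 breaks. In the same step C3-C4 rises to a double bond, C7-C3 drops to a single bond, and N9-C5 drops to a single bond. The group that is changed stands on N9: in the 1,3-dioxolan-2-yl member it is a ring of five atoms with two oxygens, bonded through the carbon between them; in the cyclopropyl member it is a ring of three carbons. N9 is one of the six reacting atoms and lies at neither end of the forming or the breaking bond, but it stands next to C5, which takes up the new bond, and next to B6, which gives one up. Each product is an aminoborane: N9 holds its group, B6 with its two fluorines, and C5, which is joined to C7; C7 carries the methyl group, a hydrogen and a vinyl group made of C3 and C4.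

For either member a barrier is the height above the reactant at its lowest located minimum; at 1.0 kcal/mol or less a gap counts as too close to call; one set of geometries, from B3LYP-D3(BJ)/def2-SVP, serves both kinds of energy, and the harmonic frequencies come from there too; the barriers are given at B3LYP-D3(BJ)/def2-SVP, in the gas phase, all of them; for the free energies every molecule counts as an ideal gas at 1 atm and 298.15 K.

In electronic energy the barrier is 3.9 kcal/mol for the 1,3-dioxolan-2-yl member and 6.6 kcal/mol for the cyclopropyl member: the two lie 2.7 kcal/mol apart, and the 1,3-dioxolan-2-yl member has the lower barrier.

The 1,3-dioxolan-2-yl member's barrier stands at 5.5 kcal/mol and the cyclopropyl member's at 8.8 kcal/mol in free energy: the two lie 3.3 kcal/mol apart, and the 1,3-dioxolan-2-yl member has the lower barrier.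

The barriers move by +1.6 kcal/mol for the 1,3-dioxolan-2-yl member and by +2.2 kcal/mol for the cyclopropyl member between electronic energy and free energy; the cyclopropyl member's barrier less the 1,3-dioxolan-2-yl member's makes a gap of +2.7 kcal/mol before the change and of +3.3 kcal/mol after, a move of 0.6 kcal/mol.

Taking the counted pairs of the class together, 182 pairs of 134 reactions, barriers move by 1.6 kcal/mol in the median, gaps by 0.3 kcal/mol, each taken without its sign; in eight of ten pairs the gap moves by 0.6 kcal/mol at most; where the gap is called in electronic energy, in 117 pairs, the order holds in free energy in 106, turns in none and is too close to call in 11; this pair is among those counted.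

Turning to a further pair of the class, take the gap in electronic energy as the estimate of the gap in free energy, usually to within 0.6 kcal/mol; a single barrier is another matter: its median move, 1.6 kcal/mol, is at least twice the gap's, 0.3 kcal/mol; how true the harmonic treatment is lies outside these numbers.

For this pair the gap's move is 0.6 kcal/mol: within the 0.6 kcal/mol that covers eight cases of ten; and the order stands: the lower barrier is the 1,3-dioxolan-2-yl member's in electronic energy and in free energy.

How often such an estimate holds was counted on some computed cases of the class; for further cases it may hold less often.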